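What barrier belongs to this step, and what do I allow for on a next step of its kind?

Start with the groups on the reacting atoms, as the reaction is drawn: `C[S@@:1]([CH2:8][C:7](C1CCC1)=[CH2:6])=[O:5]>>C[S:1][O:5][CH2:6][C:7](C1CCC1)=[CH2:8]`.

The step drawn here, read from left to right, is a [2,3]-sigmatropic rearrangement of an allylic sulfoxide or selenoxide (the Mislow-Evans type).

Take the reactant atom by atom. Sulfur S1 carries three groups: a methyl group, the oxygen O5 through a double bond, and the methylene carbon C8. The drawing also gives S1 a defined configuration. C8 bears two hydrogens and is joined to C7. C7 carries a cyclobutyl group and is double-bonded to C6, a terminal methylene. The cyclobutyl group is a four-membered carbon ring, and none of its bonds changes in this reaction; the same goes for the methyl group on sulfur. Read along the labels and you get a chain: O5, S1, C8, C7, C6. Its two ends, O5 and C6, are the atoms that become bonded.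

Now the changes, one bond at a time. C6-O5 forms, and C8-S1 breaks. C7-C8 rises to a double bond, while C6-C7 drops to a single bond. S1-O5 also drops to a single bond. At the saddle point the reacting atoms form a ring of five atoms.

Keep an eye on the two methylene carbons here, because they trade places. In the product, O5 stands between S1 and C6, S1 bears just its methyl group and O5 and has no configuration drawn, and C8 is the terminal methylene on C7.

Geometries from B3LYP-D3(BJ)/def2-SVP; on them electronic energies in the gas phase, barriers from the reactant at its lowest located minimum.

The barrier of this step: 29.0 kcal/mol at M06-2X/def2-TZVP; 29.6 kcal/mol at ωB97M-V/def2-TZVP; the move, +0.6 kcal/mol.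

Among the 114 steps of its class computed alike the median move is +0.5 kcal/mol; between -0.2 kcal/mol and +1.0 kcal/mol lie eight of ten: this step lies inside that span.

Between M06-2X/def2-TZVP and ωB97M-V/def2-TZVP the class's median move is small, +0.5 kcal/mol: on a next step of this class computed alike it is the allowance that counts: 0.7 kcal/mol around the barrier at M06-2X/def2-TZVP with the median added, as in eight of ten or more of these steps.

This step's own sum, 29.5 kcal/mol, misses its barrier at ωB97M-V/def2-TZVP by 0.1 kcal/mol: within the allowance; with nothing added the two barriers lie 0.6 kcal/mol apart; this step is itself among the 114 steps counted.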